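`C[C:2]1(C)[CH:5]=[CH:8][C:9](c2cc(F)cc(F)c2)=[CH:6][S:7]1`

Start at the sulfur. S7 sits in a six-membered ring and is bonded to two ring carbons. C2 carries two methyl groups and is also attached to C5. C6 carries one hydrogen and is double-bonded to C9, and C9 bears a phenyl ring with two fluorine atoms. C5 and C8 share the other ring double bond, and C8 is joined to C9. The reaction as drawn is `C[C:2]1(C)[CH:5]=[CH:8][C:9](c2cc(F)cc(F)c2)=[CH:6][S:7]1>>C[C:2](C)=[CH:5]/[CH:8]=[C:9](/c1cc(F)cc(F)c1)[CH:6]=[S:7]`.

What changes between the two sides? S7-C2 breaks, and the ring is gone: a chain now runs from the carbon with the two methyl groups through C5, C8, C9 and C6 to a terminal sulfur. S7-C6 rises to a double bond, C2-C5 rises to a double bond and C8-C9 rises to a double bond. C5-C8 drops to a single bond and C9-C6 drops to a single bond.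

The step drawn here, read from left to right, is a six-electron ring opening of a 2H-thiopyran, in which the bond from sulfur to the saturated ring carbon breaks, to an open-chain thiocarbonyl compound with a cis middle double bond.

Three things stay open. How high is the barrier of this step? How far does that number move with the level of theory and with a solvent continuum around the molecule? And what energy lies between the two ends of the path?

Take the height. The level is ωB97M-V/def2-TZVP//B3LYP-D3(BJ)/def2-SVP in the gas phase and the energies are given in electronic energy, unless something else is named; a barrier is counted from the reactant at its lowest located minimum. For the saddle point of this step, the calculation finds a 31.9 kcal/mol barrier above the reactant at its lowest located minimum, in electronic energy at ωB97M-V/def2-TZVP//B3LYP-D3(BJ)/def2-SVP in the gas phase.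

What becomes of that number when only the method for the energy changes? With the saddle point and the minima on both sides kept as optimised at B3LYP-D3(BJ)/def2-SVP, the barrier in electronic energy above the reactant at its lowest located minimum in the gas phase comes to 23.9 kcal/mol at B3LYP-D3(BJ)/def2-SVP, 23.0 kcal/mol at B3LYP/6-31G(d), 23.2 kcal/mol at B3LYP-D3(BJ)/6-31G(d), 30.7 kcal/mol at M06-2X/def2-TZVP and 31.9 kcal/mol at ωB97M-V/def2-TZVP.

Three of these entries can be held against the level of the geometries. From B3LYP-D3(BJ)/def2-SVP to B3LYP/6-31G(d)//B3LYP-D3(BJ)/def2-SVP the barrier, counted from the reactant at its lowest located minimum, moves by 0.9 kcal/mol, which counts as about the same; both barriers are in electronic energy in the gas phase. Next in line, from B3LYP-D3(BJ)/def2-SVP to B3LYP-D3(BJ)/6-31G(d)//B3LYP-D3(BJ)/def2-SVP the barrier, counted from the reactant at its lowest located minimum, moves by 0.7 kcal/mol, which counts as about the same; both barriers are in electronic energy in the gas phase. A third comparison remains: from B3LYP-D3(BJ)/def2-SVP to M06-2X/def2-TZVP//B3LYP-D3(BJ)/def2-SVP the barrier, counted from the reactant at its lowest located minimum, rises by 6.8 kcal/mol; both barriers are in electronic energy in the gas phase.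

What does a solvent continuum do to the barrier? At B3LYP-D3(BJ)/def2-SVP, in electronic energy, a conductor-like polarizable continuum model of acetonitrile in place of the gas phase moves the barrier, counted from the reactant at its lowest located minimum, by 0.6 kcal/mol, which counts as about the same. The second model of that solvent comes next: at B3LYP-D3(BJ)/def2-SVP, in electronic energy, the SMD (solvation model based on density) continuum model of acetonitrile in place of the gas phase moves the barrier, counted from the reactant at its lowest located minimum, by 0.5 kcal/mol, which counts as about the same. Another solvent gets the same two treatments. At B3LYP-D3(BJ)/def2-SVP, in electronic energy, a conductor-like polarizable continuum model of toluene in place of the gas phase moves the barrier, counted from the reactant at its lowest located minimum, by 0.2 kcal/mol, which counts as about the same. Its companion model completes the set: at B3LYP-D3(BJ)/def2-SVP, in electronic energy, the SMD (solvation model based on density) continuum model of toluene in place of the gas phase moves the barrier, counted from the reactant at its lowest located minimum, by 0.3 kcal/mol, which counts as about the same.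

Where does the step lead?

The step has a reaction energy of 20.0 kcal/mol between the minima at the two ends of the path, in electronic energy at B3LYP-D3(BJ)/def2-SVP in the gas phase. The computed path ends with a reaction energy of 25.8 kcal/mol between the minima at the two ends of the path, in electronic energy at ωB97M-V/def2-TZVP//B3LYP-D3(BJ)/def2-SVP in the gas phase.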